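The bonds to be made and broken are read off the drawn reaction, `CCC/[C:9](=[N:6]\C)[O:5][c:3]1ccccc1>>CCC[C:9]([N:6](C)[c:3]1ccccc1)=[O:5]`: C3-N6 forms and C3-O5 breaks. As drawn, from left to right, this step is a Chapman rearrangement. The reactant is a phenyl imidate, an open-chain molecule in which O5 joins the benzene ring at C3 to C9, and C9 carries a double bond to N6. The product is its isomer, a tertiary amide: N6 is bonded to the ring at C3, and C9 is a carbonyl carbon with O5 as its oxygen. The bonds to C9 are redrawn in the same step: O5-C9 rises to a double bond, and C9-N6 drops to a single bond. N6 has two carbon neighbours in the reactant and three in the product, while O5 has two in the reactant and one in the product. N6 bears a methyl group, and C9 bears a straight propyl chain. The benzene ring is six-membered and carries no further substituent. No hydrogen stands on N6 or C9 in either structure. No formal charge stands on any atom of either molecule. In this class one molecule becomes another; a single level serves throughout, B3LYP-D3(BJ)/def2-SVP in the gas phase, for geometries and harmonic frequencies too; both reaction energies are taken between the reactant and the product, each at its lowest located minimum, the reactant side's energy being taken off the product side's; free energies are for ideal gases at 298.15 K, each species at 1 atm. In electronic energy the reaction energy is -21.9 kcal/mol, in free energy -21.5 kcal/mol: this step's correction comes to +0.4 kcal/mol. The entropy term alone comes to +0.1 kcal/mol: as many molecules leave as entered, and what changes is mostly vibration; beside the entropy term stands +0.3 kcal/mol of zero-point energy and thermal enthalpy. Leaving the class aside and counting all 14,077 computed steps in which one molecule becomes another, none larger than 26 non-hydrogen atoms, the median of the corrections is 0.0 kcal/mol and four in five fall between -1.7 kcal/mol and +2.8 kcal/mol; where no class is known, nothing is added to the electronic reaction energy; keep a margin of 2.8 kcal/mol. Narrowed to this class (151 counted steps) the median correction is +1.0 kcal/mol and four in five fall between +0.4 kcal/mol and +1.9 kcal/mol; this step lies at the lower end of that range. The reaction energy in free energy of a further step of this class is estimated by its electronic reaction energy plus 1.0 kcal/mol, the margin being 0.9 kcal/mol, that range's farthest reach from its median; what the margin covers is the correction's spread, not the error of a reaction energy. Here the rule by the count of molecules leaves -21.9 kcal/mol as it stands, and the calculation gives -21.5 kcal/mol: a gap of 0.4 kcal/mol, inside that rule's margin of 2.8 kcal/mol. Worked with the class's median, -21.9 kcal/mol plus 1.0 kcal/mol comes to -20.9 kcal/mol, 0.6 kcal/mol from the computed -21.5 kcal/mol, inside the class's margin of 0.9 kcal/mol; of the two the rule by the count of molecules lands nearer.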